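Which bonds have to be made and broken when `CO[C:6]1=[CH:9][CH2:3]N(C)[CH2:1]1>>CO[c:6]1[cH:9][cH:3]n(C)[cH:1]1.[H][H]` is read from left to right?

H3-H1 has to form, and H3-C3 and C1-H1 have to break. The step drawn here, read from left to right, is a loss of dihydrogen from a five-membered ring (a 1,4-elimination across the ring).

Now look at the left side. The reactant is a five-membered ring of four carbons and one nitrogen, and that nitrogen carries a methyl group. C6 and C9 are the two ends of the ring's double bond: C6 carries a methoxy group and C9 carries one hydrogen. C1 and C3 are methylene carbons, each bonded to the ring nitrogen. C1, which holds H1, is bonded to C6; C3, which holds H3, is bonded to C9.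

The right side has two molecules: dihydrogen, made of H3 and H1, and a pyrrole with a methoxy group on C6 and a methyl group on its nitrogen. With the pyrrole drawn with localised double bonds, C3-C9 rises to a double bond, C6-C1 rises to a double bond, and C9-C6 drops to a single bond.

Reaction energies are differences between the separate, relaxed molecules of the two sides; only the level of the energy changes: the geometries are those of B3LYP-D3(BJ)/def2-SVP; all energies are electronic energies in the gas phase. This step's reaction energy is 8.3 kcal/mol at B3LYP/def2-SVP and 9.9 kcal/mol at B3LYP-D3(BJ)/def2-SVP: a shift of +1.6 kcal/mol. Among the 210 steps counted for this class, the shift has its median at +1.7 kcal/mol; +1.4 kcal/mol to +2.1 kcal/mol holds eight of ten; this step is among those counted and lies inside that span. On a further step of the class, the reaction energy at B3LYP-D3(BJ)/def2-SVP is estimated as the one at B3LYP/def2-SVP plus 1.7 kcal/mol, usually to within 0.4 kcal/mol (how far the span above reaches from its median); it is the shift's spread that the margin measures: how near either level comes to the true value is another matter. For this step the rule yields 8.3 kcal/mol plus 1.7 kcal/mol, that is 10.0 kcal/mol, against 9.9 kcal/mol at B3LYP-D3(BJ)/def2-SVP, a gap of 0.1 kcal/mol, inside the margin.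

How often such an estimate holds was counted on some computed cases of the class; for further cases it may hold less often.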